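Start with what the forecaster could see: the structures, the bonds that change, the level and the medium. What could it not see? Any number of the calculation. You get the same view now: `c1cc([C@H]2C/C([C@@H](C)[C@H](c3c(Cl)cccc3)[N:7]2CCC[CH2:4][Br:6])=N\Nc2nc3ccccc3s2)c(Cl)cc1>>C1[N+:7]2([C@@H](c3ccccc3Cl)[C@H](C)/C(=N/Nc3sc4c(cccc4)n3)C[C@@H]2c2ccccc2Cl)[CH2:4]CC1.[Br-:6]`. The drawing shows a displacement of bromide by an amine of the same chain, which closes a ring.

Read the structures with me. N7 is a ring nitrogen, and it carries a chain of four carbons whose terminal carbon C4 bears Br6. N7-C4 forms and C4-Br6 breaks. The product holds a new five-membered ring. Its nitrogen carries a formal positive charge, and bromide stands apart as an anion.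

What should you think before any calculation? The forecaster reasoned that two neutral groups would become a cation and an anion. It argued that charge would separate in this step and that the developing ions would get no help in the gas phase. It expected that to push the barrier up. It also expected a late transition state with marked ion-pair character. It thought a five-membered ring would form readily, and it expected the aryl groups to help carry the charge. Against this, the forecaster reasoned that the two ring carbons beside N7 would work against the closure, each with its ortho-chlorophenyl group. It expected the same aryl groups to weaken the nitrogen's nucleophilicity slightly. Weighing all this, the forecaster guessed a single value for the barrier. For the geometry, it pictured the carbon-bromine bond strongly stretched at the saddle point and the forming bond well developed. It guessed a length for each.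

So what does the calculation say? Both geometries and energies were obtained with OrbMol v2, a neural network potential. Gas-phase electronic energy is meant, counted from the starting minimum.

How high is the barrier? The calculation gives a 30.8 kcal/mol barrier. The blind guess of 27.0 kcal/mol for the barrier turned out 3.8 kcal/mol too low. The path began from one initial conformer.

And the product side? Here you meet a 14.8 kcal/mol reaction energy from start to end of the path, with the products together as an ion pair.

Now look at the transition state itself. GFN2-xTB yielded the Wiberg bond orders. On that scale you read an N7-C4 bond order of 0.37 at the transition state and a C4-Br6 bond order of 0.49.

Take the forming bond, and compare two pictures: the optimised structures have an N7-C4 distance of 1.54 Å at the path's product end and N7-C4 at 2.00 Å at the saddle. The forecast of 2.05 Å for N7-C4 ended up 0.05 Å too long.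

What about the breaking bond? Here you find a C4-Br6 separation of 1.95 Å in the path's first minimum and C4-Br6 at 2.58 Å in the transition structure. The guess of 2.55 Å for C4-Br6 proved 0.03 Å too short. The potential was trained to match ωB97M-V/def2-TZVPD. The uphill reaction energy belongs to the gas phase. A polar solvent stabilises the ammonium and bromide ions, and there such a ring closure runs downhill.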